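What has to happen to the bonds when these two molecules become one ring, `[CH:7]#[N+:2][NH-:3].C[C:1](c1ncco1)=[O:4]>>C[C@:1]1(c2ncco2)[NH:3][N:2]=[CH:7][O:4]1`?

Two bonds have to be made, C7-O4 and N3-C1, and two multiple bonds each give up one bond's worth: C7-N2 is a triple bond on the left and a double bond on the right, and O4-C1 drops to a single bond. The step drawn here, read from left to right, is a 1,3-dipolar cycloaddition of a nitrile imine to a carbonyl group.

Take the left side one molecule at a time. One partner, `[CH:7]#[N+:2][NH-:3]`, is a chain of three atoms, C7, N2 and N3. Its formal charges are plus on N2 and minus on N3, and C7 and N3 each carry one hydrogen. The other partner, `C[C:1](c1ncco1)=[O:4]`, is a ketone, with C1 as the carbonyl carbon and O4 as its oxygen. C1 bears a methyl group and an oxazole ring, attached through the ring carbon that lies between the ring's nitrogen and its oxygen.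

The right side is a single molecule, `C[C@:1]1(c2ncco2)[NH:3][N:2]=[CH:7][O:4]1`. Its new ring has five atoms, C1, N3, N2, C7 and O4, and the two formal charges of the chain are gone. C1 now has four different neighbours, and the drawing shows one of the two mirror forms at that centre.

A single level serves throughout, B3LYP-D3(BJ)/def2-SVP in the gas phase, for geometries and harmonic frequencies too; the two reaction energies told here are taken between the separate, relaxed molecules of the two sides, as the product side's energy less the reactant side's; in this class two molecules become one. The correction of this step is +5.6 kcal/mol: its reaction energy is -47.4 kcal/mol in electronic energy and -41.8 kcal/mol with zero-point energy. Every vibration keeps some energy even at absolute zero, its zero-point energy; where two molecules join, part of their translation and rotation turns into new vibrations, which add to the product side's zero-point energy. Over all 22,029 computed steps in which two molecules become one, whatever their class, none larger than 28 non-hydrogen atoms, the median correction is +4.5 kcal/mol, four in five from +3.4 kcal/mol to +5.6 kcal/mol; without a class to go by, the estimate is the electronic reaction energy plus 4.5 kcal/mol, give or take 1.1 kcal/mol. That margin comes from the classes counted, most of them cycloadditions, and holds less often outside them. Narrowed to this class (67 counted steps) the median correction is +5.2 kcal/mol and four in five fall between +4.2 kcal/mol and +6.3 kcal/mol; this step's own correction lies inside that range. To estimate the reaction energy with zero-point energy of a further step of this class, add 5.2 kcal/mol to its electronic reaction energy and allow 1.1 kcal/mol, as far as that range reaches from the median; both margins are on the correction between the two kinds of energy, neither on the level's own error. For this step the count of molecules alone leads to -42.9 kcal/mol, the calculation to -41.8 kcal/mol: a gap of 1.1 kcal/mol, inside the count's margin of 1.1 kcal/mol. The class's rule on this step: -47.4 kcal/mol plus 5.2 kcal/mol gives -42.2 kcal/mol, 0.4 kcal/mol from the computed -41.8 kcal/mol, inside the class's margin of 1.1 kcal/mol; here the class's rule comes nearer.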